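Two small molecules take part in this case, and the groups around their reacting atoms can be read directly from the drawings. In the imine `C[C:2](C)=[NH:4]`, C2 carries two methyl groups and is double-bonded to N4, which bears one hydrogen. In the allene `C=[C:8]=[C:9](C)[CH2:6]O`, C8 is the central carbon of the two adjacent double bonds: it carries the terminal methylene group on one side and is double-bonded to C9 on the other. C9 bears a methyl group and is joined to C6. C6 is a saturated carbon with a hydroxyl group and two hydrogens, one of which is named H6.

With labels on the reacting atoms, the reaction as drawn is `C[C:2](C)=[NH:4].C=[C:8]=[C:9](C)[CH2:6]O>>C=[C:8](/[C:9](C)=[CH:6]\O)[C:2](C)(C)[NH2:4]`.

Comparing the two sides shows what has to happen. C2-C8 forms, N4-H6 forms and C6-H6 breaks, so H6 passes from carbon to nitrogen. C8-C9 drops to a single bond, C9-C6 rises to a double bond, and C2-N4 drops to a single bond. In the drawn product, C2 bears two methyl groups and an amino group, C8 still carries its methylene group, and the hydroxyl group remains on C6, which is now part of a double bond. At the transition state, the reacting atoms C2, N4, H6, C6, C9 and C8 form a ring of six atoms.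

The forecaster reasoned that neither partner would stabilise a charged intermediate, so it expected the path to run in one stage. The forecaster reasoned that the hydroxyl group on C6 would weaken the bond to H6, and that conjugation in the product should favour the shift. The forecaster argued that the two methyl groups on C2 and the absence of any group to pull electron density would hold the imine back. The barrier above the complex was expected to come from the balance of these influences. The forecaster reasoned that the nitrogen lone pair would accept H6 only once C2-C8 had begun to pull electron density toward nitrogen, so it expected C2-C8 to change before N4-H6. The forecaster reasoned that forming a quaternary carbon at C2 would cost energy, so it expected a central transition state.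

These expectations can now be set beside the calculation, and two conventions come first. Unless something else is named, an energy here is an electronic energy at B3LYP-D3(BJ)/def2-SVP in the gas phase, and a barrier is counted from the complex of the two partners. The bond orders are of Wiberg's kind, in the IAO basis.

Where does the transition state lie? The transition state lies at 31% of the stretch of the path in which the bonds change. The molecule at that point is read through C2-C8, N4-H6 and C6-H6, the bonds that form or break. At the saddle point, 31% into the stretch of the path in which the bonds change, the electronic energy at B3LYP-D3(BJ)/def2-SVP in the gas phase stands at 32.8 kcal/mol above the complex of the two partners; C2-C8 is 2.52 Å long (bond order 0.22), N4-H6 is 1.25 Å long (0.52), C6-H6 is 1.45 Å long (0.37).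

For the height of this saddle point, the calculation gives a 32.8 kcal/mol barrier in electronic energy above the complex of the two partners at B3LYP-D3(BJ)/def2-SVP in the gas phase. Beside it stands a 41.5 kcal/mol barrier in electronic energy above the complex of the two partners at ωB97M-V/def2-TZVP//B3LYP-D3(BJ)/def2-SVP in the gas phase. The blind forecast of 30.0 kcal/mol for the barrier in electronic energy above the complex of the two partners at B3LYP-D3(BJ)/def2-SVP in the gas phase was 2.8 kcal/mol too low. As for the position of the saddle point, the blind forecast that the transition state would be central holds: judged by how far the bond changes have come, the transition state is central.

The next thing to look at is how the bonds share the change at that point. At the transition state, C2-C8 is less advanced than N4-H6, and C6-H6 is further along than C2-C8 at the transition state. C6-H6 and N4-H6 are about equally far along at the transition state.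

How do the three bonds spread out along the stretch? C2-C8 is half changed at 52% of the stretch of the path in which the bonds change, N4-H6 is half changed at 30% of that stretch, and C6-H6 is half changed at 29% of that stretch. Turning to the sequence, the blind forecast that C2-C8 would change before N4-H6 along the path does not hold: along the path C2-C8 lags behind N4-H6. Along the path C2-C8 lags behind C6-H6.

The overall form of the path remains to be stated. The blind forecast that the path would run in one stage holds: the path has a single stage.

What is left to inspect is the state of these bonds at the far edge of the stretch. There, 100% into the stretch of the path in which the bonds change, the electronic energy at B3LYP-D3(BJ)/def2-SVP in the gas phase stands at 9.5 kcal/mol below the complex of the two partners; C2-C8 is 1.77 Å long (bond order 0.84), N4-H6 is 1.02 Å long (0.91), C6-H6 is 2.31 Å long (0.01). The point at 100% of that stretch is not the path's end: its energy stands 15.8 kcal/mol above the minimum at the product end of the path. The calculation finds a reaction energy in electronic energy between the minima at the two ends of the path at B3LYP-D3(BJ)/def2-SVP in the gas phase that comes to -25.3 kcal/mol.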